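Exam question: follow the reaction `CC[C:7]#[N+:1][N-:6]C.CC(=O)[N:2]=[C:3]=[S:9]>>CC[c:7]1[n:1][n:6](C)[c:3](=[S:9])[n:2]1C(C)=O` along its path, from the two partners to the ring, and state which bonds change, where the transition state lies and how the energy runs.

Begin at the reactant end of the path, before any bond has started to change. In `CC[C:7]#[N+:1][N-:6]C`, C7 bears an ethyl group and is triply bonded to N1 as drawn. N1 carries a positive formal charge and is bonded to N6, which carries a negative formal charge and a methyl group. In `CC(=O)[N:2]=[C:3]=[S:9]`, N2 bears an acetyl group and is double-bonded to C3, and C3 is double-bonded to S9. The chain of C7, N1 and N6 has two ends, and each end must find a new neighbour. Two bonds form, C7-N2 and N6-C3. In the same step, N2-C3 drops to a single bond and C7-N1 drops to a double bond.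

The product `CC[c:7]1[n:1][n:6](C)[c:3](=[S:9])[n:2]1C(C)=O` holds a five-membered ring. Its ring atoms are C7, N1, N6, C3 and N2, and S9 stays outside the ring on C3. The ethyl group remains on C7, the methyl group on N6 and the acetyl group on N2.

As drawn, from left to right, this step is a 1,3-dipolar cycloaddition of a nitrile imine to an isothiocyanate. This way round at the carbon-nitrogen double bond is one of several ways in which these two partners could add: at either double bond of the isothiocyanate group, and either way round at each; calculation alone does not settle which way such partners take in an experiment.

What the structures leave open is the course of these changes along the path. Energies use the setting, unless another is named: electronic energy, B3LYP-D3(BJ)/def2-SVP, the gas phase, with a barrier measured from the complex of the two partners. Throughout, bond orders are Wiberg bond orders in the IAO basis.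

Where does the transition state lie? The transition state lies at 25% of the stretch of the path in which the bonds change. How far have the two forming bonds come at that point? The two forming bonds have made 14% of their change in bond order at the transition state, on average: by that measure (under 40% early, over 60% late) it is early; where it lies on the way, in per cent of the stretch, is another measure. The climb to the transition state comes out as a barrier of 8.3 kcal/mol above the complex of the two partners, in electronic energy at B3LYP-D3(BJ)/def2-SVP in the gas phase. Beside it stands a barrier of 9.8 kcal/mol above the complex of the two partners, in electronic energy at ωB97M-V/def2-TZVP//B3LYP-D3(BJ)/def2-SVP in the gas phase.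

Do C7-N2 and N6-C3 change together or one after the other? Along the path C7-N2 lags behind N6-C3. In figures, N6-C3 reaches half of its change at 46% of the stretch of the path in which the bonds change, and C7-N2 reaches half of its change at 71% of that stretch. Along the path the bonds change in one stage.

The pair to look at next is N6-C3 and C7-N2. 51% of the way along the stretch of the path in which the bonds change, the electronic energy at B3LYP-D3(BJ)/def2-SVP in the gas phase lies 1.4 kcal/mol above the complex of the two partners; C7-N2 measures 2.41 Å (bond order 0.22), N6-C3 measures 1.68 Å (0.73).

Now take the same two bonds again, each of them joining atoms of the ring. 99% of the way along that stretch, the energy lies at -54.7 kcal/mol; C7-N2 measures 1.55 Å (bond order 1.01), N6-C3 measures 1.38 Å (1.21).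

At 99% of that stretch the path is not yet at its end: the energy there lies 17.8 kcal/mol above the minimum at the product end of the path. The calculation finds a reaction energy of -72.5 kcal/mol between the minima at the two ends of the path, in electronic energy at B3LYP-D3(BJ)/def2-SVP in the gas phase.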